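`CS[Si:6]C.C[SiH:3](C)C`

Let us start with what we can read off the board. One silicon, Si6, carries a methyl group and a methylthio group and nothing else. Its partner, Si3, carries three methyl groups and the single hydrogen H3. We write the reaction out as `CS[Si:6]C.C[SiH:3](C)C>>CS[Si@H:6](C)[Si:3](C)(C)C`. Comparing the two sides, we see that Si6-Si3 forms, Si6-H3 forms and Si3-H3 breaks. The step drawn here, read from left to right, is an insertion of a silylene into the Si-H bond of a hydrosilane. The silylene in this step bears a group bonded through sulfur on its silicon.

What would someone with only these structures say? The forecaster pictured the empty orbital of Si6 taking electron density from the Si3-H3 bond. It reasoned that the hydrogen on Si3 would be hydridic and the approach easy. The forecaster expected sulfur to donate a lone pair into that empty orbital, and it reasoned that this donation would raise the barrier. The forecaster judged that the same donation would reduce the driving force, since that stabilization would be lost once Si6 became tetravalent. It argued that a silicon-hydrogen bond and a silicon-silicon bond gained for one silicon-hydrogen bond lost should still drive the step forward.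

Now we turn to the height of the barrier. What follows is electronic energy at ωB97M-V/def2-TZVP on geometries from B3LYP-D3(BJ)/def2-SVP in the gas phase wherever nothing else is named, with each barrier counted from the separated molecules. Over the saddle point the calculation gives a barrier in electronic energy above the separated molecules at ωB97M-V/def2-TZVP//B3LYP-D3(BJ)/def2-SVP in the gas phase that comes to 5.1 kcal/mol. The blind forecast of 5.0 kcal/mol for the barrier in electronic energy above the separated molecules at ωB97M-V/def2-TZVP//B3LYP-D3(BJ)/def2-SVP in the gas phase lies 0.1 kcal/mol under the calculated value and counts as a hit.

The two partners also form a complex, and that gives us a second zero. From there we write down a barrier in electronic energy above the complex of the two partners at ωB97M-V/def2-TZVP//B3LYP-D3(BJ)/def2-SVP in the gas phase that comes to 10.6 kcal/mol. Counted from the complex of the two partners the barrier in electronic energy at B3LYP-D3(BJ)/def2-SVP in the gas phase is 8.6 kcal/mol higher than counted from the separated molecules. Keep basis-set superposition in mind: with a double-zeta basis, partners that sit close use each other's basis functions, so the complex and the saddle point both come out a few kcal/mol too low relative to the separated molecules.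

Next we keep the structures and change the method. Keeping the structures of the saddle point and of the minima on both sides as B3LYP-D3(BJ)/def2-SVP gave them, the barrier in electronic energy above the separated molecules in the gas phase is 5.4 kcal/mol at B3LYP-D3(BJ)/def2-SVP, 13.8 kcal/mol at B3LYP/6-31G(d), 6.4 kcal/mol at B3LYP-D3(BJ)/6-31G(d), 5.2 kcal/mol at M06-2X/def2-TZVP and 5.1 kcal/mol at ωB97M-V/def2-TZVP. We mark the shifts one at a time. For the first, set against B3LYP-D3(BJ)/def2-SVP, B3LYP/6-31G(d)//B3LYP-D3(BJ)/def2-SVP raises the barrier, counted from the separated molecules, by 8.4 kcal/mol, both in electronic energy in the gas phase. For the second, set against B3LYP-D3(BJ)/def2-SVP, B3LYP-D3(BJ)/6-31G(d)//B3LYP-D3(BJ)/def2-SVP moves the barrier, counted from the separated molecules, by 1.0 kcal/mol, which counts as about the same, both in electronic energy in the gas phase. And for the third, set against B3LYP-D3(BJ)/def2-SVP, M06-2X/def2-TZVP//B3LYP-D3(BJ)/def2-SVP moves the barrier, counted from the separated molecules, by 0.2 kcal/mol, which counts as about the same, both in electronic energy in the gas phase.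

The continuum solvents come last. With acetonitrile on the board, going from the gas phase to a conductor-like polarizable continuum model of acetonitrile at B3LYP-D3(BJ)/def2-SVP, in electronic energy, moves the barrier, counted from the separated molecules, by 0.5 kcal/mol, which counts as about the same, and going from the gas phase to the SMD (solvation model based on density) continuum model of acetonitrile at B3LYP-D3(BJ)/def2-SVP, in electronic energy, moves the barrier, counted from the separated molecules, by 0.2 kcal/mol, which counts as about the same. With toluene on the board, going from the gas phase to a conductor-like polarizable continuum model of toluene at B3LYP-D3(BJ)/def2-SVP, in electronic energy, moves the barrier, counted from the separated molecules, by 0.2 kcal/mol, which counts as about the same, and going from the gas phase to the SMD (solvation model based on density) continuum model of toluene at B3LYP-D3(BJ)/def2-SVP, in electronic energy, moves the barrier, counted from the separated molecules, by 0.2 kcal/mol, which counts as about the same.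

Where does the step lead? We note a reaction energy in electronic energy between the minima at the two ends of the path at B3LYP-D3(BJ)/def2-SVP in the gas phase that comes to -29.8 kcal/mol. We add a reaction energy in electronic energy between the minima at the two ends of the path at ωB97M-V/def2-TZVP//B3LYP-D3(BJ)/def2-SVP in the gas phase that comes to -30.7 kcal/mol. We close with a reaction energy in electronic energy between the separate, relaxed molecules of the two sides at ωB97M-V/def2-TZVP//B3LYP-D3(BJ)/def2-SVP in the gas phase that comes to -36.8 kcal/mol. The blind forecast of -42.0 kcal/mol for the reaction energy in electronic energy between the separate, relaxed molecules of the two sides at ωB97M-V/def2-TZVP//B3LYP-D3(BJ)/def2-SVP in the gas phase lies 5.2 kcal/mol under the calculated value.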